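Six reacting atoms make the ring to watch at the exo transition state, and the step as drawn is `F/[CH:2]=[CH:9]/[CH:6]=[CH2:4].Fc1c(F)c(F)c(C[CH:1]=[O:8])c(F)c1F>>Fc1c(F)c(F)c(C[C@H:1]2[C@H:2](F)[CH:9]=[CH:6][CH2:4][O:8]2)c(F)c1F`. C2, C9, C6 and C4 come from `C=C/C=C/F`; C1 and O8 come from `O=CCc1c(F)c(F)c(F)c(F)c1F`. As drawn, from left to right, this step is a hetero-Diels-Alder reaction of a diene with a heterodienophile.

Reading the structures: C2 carries the fluorine, C4 is the methylene end of the diene, and C1 is the aldehyde carbon, joined to a methylene that carries the fluorinated benzene ring. C2-C1 forms and C4-O8 forms. C2-C9 drops to a single bond, C6-C4 drops to a single bond, C1-O8 drops to a single bond, and C9-C6 rises to a double bond. So the product `Fc1c(F)c(F)c(C[C@@H:1]2[O:8][CH2:4][CH:6]=[CH:9][C@H:2]2F)c(F)c1F` has a ring of six atoms holding O8, with its one remaining ring double bond between C9 and C6. C1 and C2 are drawn as stereocentres.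

What is open, then? How high is the barrier of this step? From which point on the path is it counted? How far does the number move between levels, with the structures kept? Everything below belongs to one saddle point.

Convention for these notes: what follows is electronic energy at ωB97M-V/def2-TZVP on geometries from B3LYP-D3(BJ)/def2-SVP in the gas phase, with each barrier counted from the separated molecules, wherever nothing else is named. For the step, the calculation gives a 27.3 kcal/mol barrier at ωB97M-V/def2-TZVP//B3LYP-D3(BJ)/def2-SVP in the gas phase, in electronic energy, above the separated molecules.

A second starting point lies on the path: the complex that the two molecules form. The same saddle point counted from there carries a 29.1 kcal/mol barrier at ωB97M-V/def2-TZVP//B3LYP-D3(BJ)/def2-SVP in the gas phase, in electronic energy, above the complex of the two partners. How far apart do the two zeros lie? Counted from the complex of the two partners the barrier in electronic energy at B3LYP-D3(BJ)/def2-SVP in the gas phase is 4.2 kcal/mol higher than counted from the separated molecules. One caution: in a basis of this size each partner borrows the other's basis functions once the two are close, which lowers the complex and the transition state by a few kcal/mol against the separated molecules (basis-set superposition).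

Now the level of theory, with the geometries left alone. What do the other functionals and basis sets make of these structures? With the saddle point and the minima on both sides kept as optimised at B3LYP-D3(BJ)/def2-SVP, the barrier in electronic energy above the separated molecules in the gas phase comes to 20.5 kcal/mol at B3LYP-D3(BJ)/def2-SVP, 19.2 kcal/mol at B3LYP-D3(BJ)/6-31G(d), 27.0 kcal/mol at M06-2X/def2-TZVP, 27.0 kcal/mol at ωB97X-D/6-311+G(d,p) and 27.3 kcal/mol at ωB97M-V/def2-TZVP.

Next, each shift against the level of the geometries. First, in electronic energy in the gas phase, the change from B3LYP-D3(BJ)/def2-SVP to B3LYP-D3(BJ)/6-31G(d)//B3LYP-D3(BJ)/def2-SVP lowers the barrier, counted from the separated molecules, by 1.3 kcal/mol. Next, in electronic energy in the gas phase, the change from B3LYP-D3(BJ)/def2-SVP to M06-2X/def2-TZVP//B3LYP-D3(BJ)/def2-SVP raises the barrier, counted from the separated molecules, by 6.5 kcal/mol. Then, in electronic energy in the gas phase, the change from B3LYP-D3(BJ)/def2-SVP to ωB97X-D/6-311+G(d,p)//B3LYP-D3(BJ)/def2-SVP raises the barrier, counted from the separated molecules, by 6.5 kcal/mol.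

Where does the step lead, once both new bonds stand in the product ring? The step has a reaction energy of -27.2 kcal/mol at ωB97M-V/def2-TZVP//B3LYP-D3(BJ)/def2-SVP in the gas phase, in electronic energy, between the minima at the two ends of the path. It shows a reaction energy of -23.9 kcal/mol at B3LYP-D3(BJ)/def2-SVP in the gas phase, in electronic energy, between the minima at the two ends of the path.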